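`CCC(=O)[N-:3][N+:2](C)=[CH2:8].CS[C:7]#[C:6]C`

You have to make two new bonds in this step, C8-C7 and N3-C6: `CCC(=O)[N-:3][N+:2](C)=[CH2:8].CS[C:7]#[C:6]C>>CCC(=O)[N:3]1[N:2](C)[CH2:8][C:7](SC)=[C:6]1C`. The step drawn here, read from left to right, is a 1,3-dipolar cycloaddition of an azomethine imine to an alkyne. What stands on the reactant side? Take the azomethine imine, `CCC(=O)[N-:3][N+:2](C)=[CH2:8]`: N3 carries the formal negative charge and a propanoyl group, N2 carries the formal positive charge and a methyl group, and C8 is a methylene end, double-bonded to N2. Its partner is the alkyne `CS[C:7]#[C:6]C`, in which C7 bears a methylthio group and C6 bears a methyl group. Which atoms do the new bonds join? C8-C7 ties the methylene end to the sulfur-bearing alkyne carbon, and N3-C6 ties the acylated nitrogen to the methyl-bearing alkyne carbon. What do you have on the product side? The product, `CCC(=O)[N:3]1[N:2](C)[CH2:8][C:7](SC)=[C:6]1C`, is a single uncharged molecule with a five-membered ring made of N3, N2, C8, C7 and C6, and the two nitrogens in that ring are neighbours. And what is broken? No bond is lost outright. C8-N2 drops to a single bond, and C7-C6, drawn triple in the alkyne, is drawn double in the ring.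

A reaction energy is the difference between the separate, relaxed molecules of the two sides; one set of geometries, optimised at B3LYP-D3(BJ)/def2-SVP, serves both levels; the comparison is of electronic energies in the gas phase. The reaction energy of this step is -59.3 kcal/mol at M06-2X/def2-TZVP, -63.4 kcal/mol at ωB97M-V/def2-TZVP; the shift is -4.1 kcal/mol. In this class, with 137 steps counted, the median shift is -3.2 kcal/mol, with eight of ten between -4.0 kcal/mol and -2.5 kcal/mol; among those counted, this step lies under that span. Given a further step of the class, the class's rule gives that step's reaction energy at ωB97M-V/def2-TZVP as the one at M06-2X/def2-TZVP less 3.2 kcal/mol, allowing 0.8 kcal/mol, as far as that span reaches from the median; such a margin covers the move from one level to the other and says nothing of the error left at the second. Worked on this step, -59.3 kcal/mol less 3.2 kcal/mol makes -62.5 kcal/mol; at ωB97M-V/def2-TZVP the calculation gives -63.4 kcal/mol, a gap of 0.9 kcal/mol, outside the margin.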